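A: The bonds to make and break stand in the drawn step: `C[Si](C)(C)[C@@:4]1(C)[CH2:2][CH:5]=[N:7]1>>C[Si](C)(C)/[C:4](C)=[N:7]\[CH:5]=[CH2:2]`. C2-C4 breaks. C2-C5 rises to a double bond, N7-C4 rises to a double bond, and C5-N7 drops to a single bond.

B: What do we call the step as drawn?

A: The step drawn here, read from left to right, is a four-electron ring opening of a 1-azetine.

B: And what sits on the reacting atoms?

A: C4 carries a methyl group and a trimethylsilyl group, and it is also joined to N7. C2 is a methylene carbon. C5 holds one hydrogen.

B: The reactant is a four-membered ring and the product is an open chain. What does the transition state look like around the bond that breaks?

A: Terms, for a start: by bond order is meant the Wiberg bond order in the IAO basis, by charge the IAO charge, at B3LYP-D3(BJ)/def2-SVP. The optimised structures have a C2-C4 distance of 1.57 Å at the reactant end of the path and a C2-C4 distance of 2.14 Å at the transition state.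

B: How far along is that bond in its electronic change?

A: C2-C4 stands at 45% of its change in bond order.

B: What about the two bonds that gain double-bond character?

A: The transition state holds C2-C5 with a bond order of 1.31 and N7-C4 with a bond order of 1.29.

B: And the ring's drawn double bond?

A: There the calculation has C5-N7 with a bond order of 1.62.

B: Which end of the breaking bond takes up electrons?

A: Look at each end in turn. The methylene end has C2 with a charge of -0.29 e at the reactant end of the path and C2 with a charge of -0.37 e at the transition state. The substituted end has C4 with a charge of -0.11 e at the reactant end of the path and C4 with a charge of -0.06 e at the transition state.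

B: Where does this structure lie between reactant and product?

A: This is a central transition state, and along the path the bonds change in one stage.

B: Then the energies. How high is the climb?

A: Unless the sentence names something else, read every energy as electronic energy at PBE0-D3(BJ)/def2-SVP on geometries from B3LYP-D3(BJ)/def2-SVP in the gas phase and every barrier as measured from the reactant at its lowest located minimum. The calculation gives a barrier of 30.6 kcal/mol at PBE0-D3(BJ)/def2-SVP//B3LYP-D3(BJ)/def2-SVP in the gas phase, in electronic energy, above the reactant at its lowest located minimum.

B: And where does the open chain end up?

A: The open chain comes out with a -1.2 kcal/mol reaction energy at PBE0-D3(BJ)/def2-SVP//B3LYP-D3(BJ)/def2-SVP in the gas phase, in electronic energy, between the reactant and the product, each at its lowest located minimum.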